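`C/[CH:6]=[CH:5]/[CH2:2][S@@:1](C)=[O:7]`

Five atoms make up the ring in which the bonds change: S1, C2, C5, C6 and O7 in `C/[CH:6]=[CH:5]/[CH2:2][S@@:1](C)=[O:7]>>C[C@@H:6]([CH:5]=[CH2:2])[O:7][S:1]C`. The starting material is a chiral allylic sulfoxide, drawn as a single enantiomer. Sulfur S1 carries a methyl group, the oxygen O7 and the methylene carbon C2. C2 is joined to C5, and C5 is double-bonded to C6, with trans geometry across that alkene. C6, the far end of the allyl chain, carries a methyl group and one hydrogen; C5 carries hydrogen alone. At C6 the new bond C6-O7 forms, and at the other end of the chain C2-S1 breaks. The alkene shifts along the chain: C6-C5 drops to a single bond and C5-C2 rises to a double bond. S1-O7 drops to a single bond. The product is a sulfenate ester with a vinyl group on C6, which is now a stereocentre bearing O7, and sulfur now holds two single bonds, to O7 and its methyl group.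

For this reaction's class there is a card (the numbers of one class's reactions, counted together), made from 32 reactions that we computed ourselves; as drawn, each is a [2,3]-sigmatropic rearrangement of an allylic sulfoxide or selenoxide (the Mislow-Evans type); all of them start from allyl methyl sulfoxide, an allyl methyl sulfoxide with a group on the middle carbon, an (E) group on the far end carbon or two methyl groups on the far end carbon of the allyl part, or a sulfoxide with an unsubstituted allyl group and a carbon group other than methyl on sulfur; their size: 6 to 11 non-hydrogen atoms in all. The setting: electronic energy, ωB97M-V/def2-TZVP//B3LYP-D3(BJ)/def2-SVP, the gas phase; a barrier is measured from the minimum at the reactant end of the path. Half of the card's barriers lie under 25.6 kcal/mol, half over it; the middle eight tenths reach from 23.8 kcal/mol to 28.6 kcal/mol. For a member left out, the estimate by the others' median lies 1.6 kcal/mol from its calculated barrier on the mean; it comes within two kcal/mol for 75% of the members. The other members' median gives this reaction 25.6 kcal/mol. Calculated, this reaction's barrier is 23.8 kcal/mol. The range of eight in ten of the card's barriers has this one at its lower edge, within 0.1 kcal/mol of that end. 1.8 kcal/mol too high: so the estimate came out, a miss about as large as the card's mean error of 1.6 kcal/mol. At the saddle point, eight of ten of the card's reactions show C6-O7 at 2.02 Å to 2.12 Å; estimate 2.07 Å, calculation 2.08 Å; eight of ten of the card's reactions show C2-S1 at 2.42 Å to 2.54 Å; estimate 2.49 Å, calculation 2.48 Å.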